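Student: This four-membered ring ketone carries a hydroxyl group beside its carbonyl carbon; what happens to its bonds, and how high is the barrier of that step?

Tutor: Begin with the groups on the reacting atoms, as drawn in `O=[C:8]1[CH:7]=[CH:6][C@@H:3]1O>>O=[C:8]=[CH:7]/[CH:6]=[CH:3]/O`. C8 is the carbonyl carbon, with its oxygen doubly bonded. C3, its neighbour in the ring, bears the hydroxyl group and one hydrogen, and it is a stereocentre. C6 and C7 each bear one hydrogen and are joined by the double bond of the ring. A class means here the same pattern of bonds that form, break or change their order, between the same elements; its members are steps of two public data sets, computed anew.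

The reactant is a cyclobutenone. Its ring has four atoms: C8 is bonded to C7, C7 to C6, C6 to C3, and C3 back to C8. Now follow the bonds that change. C3-C8 breaks, and with that the ring is gone. C3-C6, a single bond in the reactant, rises to a double bond. C6-C7 drops to a single bond. C8-C7 rises to a double bond. The carbon-oxygen bonds stay as drawn, and each hydrogen stays on its carbon, so reactant and product are isomers. The product, `O=[C:8]=[CH:7]/[CH:6]=[CH:3]/O`, is an open chain with two new double bonds. At one end stands a ketene, in which C8 bears its oxygen and a double bond to C7. At the other end stands an enol, in which C3 bears the hydroxyl group and a double bond to C6, drawn trans to C7. At the saddle point the reacting atoms C3, C6, C7 and C8 form a ring of four atoms.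

Electronic energies in the gas phase, barriers from the minimum at the reactant end of the path; both levels on geometries from B3LYP-D3(BJ)/def2-SVP. At M06-2X/def2-TZVP this step's barrier is 23.7 kcal/mol, at ωB97M-V/def2-TZVP 24.4 kcal/mol: a move by +0.7 kcal/mol. Its class, 40 steps computed alike, has a median of +0.7 kcal/mol for that change, with eight of ten from 0.0 kcal/mol to +1.0 kcal/mol: this step lies inside that span. In eight of ten or more of these steps the class's median, added to the barrier at M06-2X/def2-TZVP, gave the barrier at ωB97M-V/def2-TZVP to within 0.7 kcal/mol: on a next step of the class computed alike allow for that much. For this step too the sum came within the allowance: 24.4 kcal/mol, 0.0 kcal/mol from its barrier at ωB97M-V/def2-TZVP; taken as it is, the barrier at M06-2X/def2-TZVP misses that at ωB97M-V/def2-TZVP by 0.7 kcal/mol; this step is one of the 40 steps counted.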